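`C/[N:7]=[N+:8](\C)[CH2-:9].N[CH:2]=O`

Start with the bonds, and take them by their labels. C2-H2 breaks in the formamide `N[CH:2]=O`. C9-H2 forms at the methylene end of `C/[N:7]=[N+:8](\C)[CH2-:9]`, and N7-C2 forms between the two molecules. You can read the rest off the drawing: C9 carries the formal negative charge, N8 the positive one, and N7-N8 drops to a single bond on the way to `C[N:7]([C:2](N)=O)[N:8](C)[CH3:9]`. What does the hydrogen do? H2 leaves the formyl carbon and ends on C9, which turns into a methyl group, while C2 keeps its oxygen and its amino group and is handed to N7. Count the reacting atoms at the saddle point, going round: C9, N8, N7, C2, H2. They form a ring of five atoms.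

The saddle point and the minima on both sides of it were optimised at B3LYP-D3(BJ)/def2-SVP in the gas phase; each other level is a single point on those geometries. Now the questions for you. How high is the climb at the geometry's own level? What do the other two levels make of it? And what is the share of the dispersion term?

One convention before any energy: what follows is electronic energy at B3LYP-D3(BJ)/def2-SVP in the gas phase wherever nothing else is named, with each barrier counted from the separated molecules.

For this step the barrier in electronic energy above the separated molecules in the gas phase, always with the saddle point and the minima on both sides as optimised at B3LYP-D3(BJ)/def2-SVP, comes to 19.7 kcal/mol at B3LYP-D3(BJ)/def2-SVP, 25.5 kcal/mol at B3LYP/def2-SVP and 25.7 kcal/mol at M06-2X/def2-TZVP.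

Take the dispersion term next, on its own: at B3LYP-D3(BJ)/def2-SVP, in electronic energy, the D3(BJ) dispersion term lowers the barrier, counted from the separated molecules, by 5.8 kcal/mol.

That leaves the shift against the geometry's own level: going from B3LYP-D3(BJ)/def2-SVP to M06-2X/def2-TZVP//B3LYP-D3(BJ)/def2-SVP, in electronic energy in the gas phase, raises the barrier, counted from the separated molecules, by 6.0 kcal/mol.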